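Which groups sit on the reacting atoms? The reaction as drawn is `C1CO[B:2]([CH2:3][CH:8]=[CH2:9])O1.FC[CH:7]=[O:4]>>FC[C@H:7]([CH2:9][CH:8]=[CH2:3])[O:4][B:2]1OCCO1`. As drawn, from left to right, this step is an allylboration of an aldehyde.

In `[CH2:9]=[CH:8][CH2:3][B:2]1OCCO1`, B2 belongs to a five-membered ring, closed by two oxygen atoms and a two-carbon bridge, and it bears the methylene carbon C3. C3 carries C8, and C8 is double-bonded to the terminal methylene carbon C9. In `[O:4]=[CH:7]CF`, the carbonyl carbon C7 bears one hydrogen and a fluoromethyl group, and O4 is its carbonyl oxygen.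

Which bonds change, and between which atoms? C9-C7 forms and B2-O4 forms, while C3-B2 breaks. C8-C3 rises to a double bond, C9-C8 drops to a single bond, and O4-C7 drops to a single bond.

What is new in the product? In `[CH2:3]=[CH:8][CH2:9][C@@H:7](CF)[O:4][B:2]1OCCO1`, C7 is a stereocentre bearing hydrogen, the fluoromethyl group, O4 and C9; C3 is a terminal methylene carbon, and B2 bears O4.

What shape do the reacting atoms take at the saddle point? The calculation holds B2, C3, C8, C9, C7 and O4 there in a ring of six atoms, a boat.

Geometries from B3LYP-D3(BJ)/def2-SVP; on them electronic energies in the gas phase, barriers from the separated molecules. +6.8 kcal/mol: by so much this step's barrier moves from B3LYP-D3(BJ)/def2-SVP, 3.6 kcal/mol, to B3LYP-D3(BJ)/def2-TZVP, 10.4 kcal/mol. Computed alike, 56 steps of its class show a median move of +6.6 kcal/mol; eight of ten are found in the span from +5.6 kcal/mol to +8.1 kcal/mol: this step lies inside that span. The class's median added to the barrier at B3LYP-D3(BJ)/def2-SVP estimates the barrier at B3LYP-D3(BJ)/def2-TZVP for a next step computed alike, 1.5 kcal/mol being the allowance: the sum lay that near in eight of ten or more of the steps counted. On this step itself the barrier at B3LYP-D3(BJ)/def2-SVP lies 6.8 kcal/mol from the one at B3LYP-D3(BJ)/def2-TZVP; the median added brings it to 10.2 kcal/mol, 0.2 kcal/mol away: within the allowance. This step is itself among the 56 steps counted.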